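`C=C/[CH:4]=[CH:9]\[CH:1]=[CH:5]/[CH2:2]C1CCC1>>C=C[CH2:4]/[CH:9]=[CH:1]\[CH:5]=[CH:2]\C1CCC1`

`C=C/[CH:4]=[CH:9]\[CH:1]=[CH:5]/[CH2:2]c1cc(F)cc(F)c1>>C=C[CH2:4]/[CH:9]=[CH:1]\[CH:5]=[CH:2]\c1cc(F)cc(F)c1`

Read from left to right, both reactions drawn here are of one class: each is a [1,5]-sigmatropic hydrogen shift.

One change separates the two structures: the group on C2, which is cyclobutyl in the cyclobutyl member (drawn on top) and 3,5-difluorophenyl in the 3,5-difluorophenyl member. The rest of the drawing is the same in both. The cyclobutyl group is a saturated ring of four carbons, tied to the chain through one ring carbon. The 3,5-difluorophenyl group is a benzene ring, also tied on through one ring carbon, with a fluorine on each of the two positions meta to that carbon.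

Each reactant is an open seven-carbon chain with three conjugated double bonds: a vinyl group on C4, then the C4-C9 double bond, then the C1-C5 double bond. C2 is a methylene carbon carrying H2 and the changed group. In both members the H2-C4 bond forms and the H2-C2 bond breaks, so H2 travels from one end of the stretch C2, C5, C1, C9, C4 to the other. The drawn double bonds relocate: C2-C5 and C1-C9 each rise to a double bond, C5-C1 and C9-C4 each drop to a single bond. Note for later: the changed group sits directly on a reacting atom, C2, the carbon whose bond to H2 breaks, and it stays bonded to C2 from reactant to product. Each product is again a seven-carbon chain. C4 is now the methylene carbon, holding the former H2 and the vinyl group, and the C1-C9 and C2-C5 double bonds form a conjugated pair ending at C2, which carries the group.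

One set of geometries, from B3LYP-D3(BJ)/def2-SVP, serves both levels; two barriers that lie 1.0 kcal/mol or less apart count as too close to call; electronic energy and the gas phase apply to every barrier here; either member's barrier starts from the reactant at its lowest located minimum.

The cyclobutyl member's barrier stands at 39.7 kcal/mol and the 3,5-difluorophenyl member's at 35.9 kcal/mol at B3LYP-D3(BJ)/def2-SVP; the 3,5-difluorophenyl member's is the lower by 3.8 kcal/mol.

The cyclobutyl member comes to a barrier of 41.9 kcal/mol at ωB97M-V/def2-TZVP, the 3,5-difluorophenyl member to one of 39.0 kcal/mol; the 3,5-difluorophenyl member's is the lower by 2.9 kcal/mol.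

From B3LYP-D3(BJ)/def2-SVP to ωB97M-V/def2-TZVP the cyclobutyl member's barrier moves by +2.2 kcal/mol and the 3,5-difluorophenyl member's by +3.1 kcal/mol; the gap, the 3,5-difluorophenyl member's barrier less the cyclobutyl member's, goes from -3.8 kcal/mol to -2.9 kcal/mol: a move of 0.9 kcal/mol.

Over 243 counted pairs, made of 139 reactions of this class, a single barrier moves by a median of 2.5 kcal/mol, the gap of a pair by a median of 0.6 kcal/mol, signs left aside; eight of ten gaps stay within 1.0 kcal/mol; where the gap is called at B3LYP-D3(BJ)/def2-SVP, in 113 pairs, the order holds at ωB97M-V/def2-TZVP in 89, turns in none and is too close to call in 24; this pair is one of those counted.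

As for a further pair of this class, the gap at B3LYP-D3(BJ)/def2-SVP stands for the gap at ωB97M-V/def2-TZVP, give or take 1.0 kcal/mol in eight cases of ten; a barrier by itself moves by 2.5 kcal/mol in the median, at least twice as far as a gap (0.6 kcal/mol); what is counted is what the change of level does to a pair's gap, not the error of either level.

This pair's own move of the gap, 0.9 kcal/mol, lies within the 1.0 kcal/mol that covers eight cases of ten; the 3,5-difluorophenyl member has the lower barrier at B3LYP-D3(BJ)/def2-SVP and at ωB97M-V/def2-TZVP alike: the order holds.

How often such an estimate holds was counted on some computed cases of the class; for further cases it may hold less often.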